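In `COC(=O)[c:6]1[n:2][n:9][cH:10][n:4][n:3]1`, a six-membered ring of four nitrogen atoms and two carbon atoms, C6 carries the ester group and has N2 and N3 as ring neighbours, while C10 carries a hydrogen and has N4 and N9 as ring neighbours. In `Br[C:8]#[CH:7]`, C8 carries the bromine and C7 carries a hydrogen. The step as drawn is `COC(=O)[c:6]1[n:2][n:9][cH:10][n:4][n:3]1.Br[C:8]#[CH:7]>>COC(=O)[C@:6]12[N:2]=[N:9][C@H:10]([N:4]=[N:3]1)[C:8](Br)=[CH:7]2`. The step drawn here, read from left to right, is a Diels-Alder reaction of an azine with an alkyne. Two bonds form: C6-C7 joins the ester-bearing ring carbon to the hydrogen-bearing alkyne carbon, and C10-C8 joins the hydrogen-bearing ring carbon to the bromine-bearing alkyne carbon. In the drawn product, C6-N2, C6-N3, N4-C10 and N9-C10 each drop to a single bond, N2-N9 and N3-N4 each rise to a double bond, and C7-C8 stands as a double bond. The saddle point and the minima on both sides were optimised at B3LYP-D3(BJ)/def2-SVP, and each further level is a single point on those geometries. What barrier belongs to this step, what reaction energy comes with it, and how far do these numbers differ from level to level?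

Unless something else is named, barriers are counted from the separated molecules and given in electronic energy, in the gas phase, at B3LYP-D3(BJ)/def2-SVP. The calculation assigns the step a barrier that comes to 11.8 kcal/mol above the separated molecules, in electronic energy at B3LYP-D3(BJ)/def2-SVP in the gas phase. The full path from left to right carries a -49.0 kcal/mol reaction energy between the separate, relaxed molecules of the two sides, in electronic energy at B3LYP-D3(BJ)/def2-SVP in the gas phase.

The first single point leaves the dispersion term out and gives a barrier that comes to 20.2 kcal/mol above the separated molecules, in electronic energy at B3LYP/def2-SVP//B3LYP-D3(BJ)/def2-SVP in the gas phase. Its counterpart for the whole step is a -40.9 kcal/mol reaction energy between the separate, relaxed molecules of the two sides, in electronic energy at B3LYP/def2-SVP//B3LYP-D3(BJ)/def2-SVP in the gas phase. At B3LYP-D3(BJ)/def2-SVP, in electronic energy, the D3(BJ) dispersion term lowers the barrier, counted from the separated molecules, by 8.4 kcal/mol.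

With the dispersion term included, a change of basis set brings a barrier that comes to 14.3 kcal/mol above the separated molecules, in electronic energy at B3LYP-D3(BJ)/def2-TZVP//B3LYP-D3(BJ)/def2-SVP in the gas phase. The whole step then comes with a -45.2 kcal/mol reaction energy between the separate, relaxed molecules of the two sides, in electronic energy at B3LYP-D3(BJ)/def2-TZVP//B3LYP-D3(BJ)/def2-SVP in the gas phase. Set against B3LYP-D3(BJ)/def2-SVP, B3LYP-D3(BJ)/def2-TZVP//B3LYP-D3(BJ)/def2-SVP raises the barrier, counted from the separated molecules, by 2.5 kcal/mol; both barriers are in electronic energy in the gas phase.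

Another functional enters next, on the original basis set, with a barrier that comes to 16.6 kcal/mol above the separated molecules, in electronic energy at ωB97X-D/def2-SVP//B3LYP-D3(BJ)/def2-SVP in the gas phase. Beside it stands a -49.9 kcal/mol reaction energy between the separate, relaxed molecules of the two sides, in electronic energy at ωB97X-D/def2-SVP//B3LYP-D3(BJ)/def2-SVP in the gas phase. Set against B3LYP-D3(BJ)/def2-SVP, ωB97X-D/def2-SVP//B3LYP-D3(BJ)/def2-SVP raises the barrier, counted from the separated molecules, by 4.8 kcal/mol; both barriers are in electronic energy in the gas phase.

The same functional on the second basis set gives a barrier that comes to 19.1 kcal/mol above the separated molecules, in electronic energy at ωB97X-D/def2-TZVP//B3LYP-D3(BJ)/def2-SVP in the gas phase. For the whole step there is a -46.3 kcal/mol reaction energy between the separate, relaxed molecules of the two sides, in electronic energy at ωB97X-D/def2-TZVP//B3LYP-D3(BJ)/def2-SVP in the gas phase. Set against B3LYP-D3(BJ)/def2-SVP, ωB97X-D/def2-TZVP//B3LYP-D3(BJ)/def2-SVP raises the barrier, counted from the separated molecules, by 7.3 kcal/mol; both barriers are in electronic energy in the gas phase.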